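The forecaster saw the drawn reaction and the list of changing bonds, and it saw no number from any calculation. The reaction is `C[C@@H]1[C@@H](O)CC[C@]2(C)C[N@H+:10]([C@:2](Oc3ccccc3)(OC(C)(C)C)[O-:1])CC[C@@H]12.c1ccc[c:9]([nH:7]1)=[O:8]>>O[C@H]1CC[C@@]2(C)[C@@H](CC[N:10](C2)[C@@:2](OC(C)(C)C)(Oc2ccccc2)[OH:1])[C@@H]1C.[OH:8][c:9]1cccc[n:7]1`.

In the substrate, N10 carries H10 and a positive charge, and O1 on C2 carries a negative charge. C2 also bears a phenoxy group and a tert-butoxy group. The pyridone has H7 on N7 and O8 on C9. O1-H7 and H10-O8 form, and N10-H10 and N7-H7 break. In kind, the step is a proton relay via 2-pyridone that turns a zwitterionic tetrahedral adduct into the neutral form.

The forecaster reasoned that a charge-separated adduct would be very unstable in the gas phase. It expected the alkoxide at O1 to be strongly basic. Neutralising the charges should release a great deal of energy, so the barrier should be small. The cyclic array of the two molecules should need little distortion.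

The forecaster thought that the two proton transfers would be strongly asynchronous. It reasoned that O8 of a neutral pyridone would be a poor base towards H10 until N7 began to release H7. It expected H7 to move first under the pull of the alkoxide and H10 to follow. At the transition state, H7 should lie past the midpoint and closer to O1. The bond from N7 should be clearly stretched but substantial. The bond from O1 to H7 should be only moderately longer than a normal hydroxyl bond.

The source of the geometries and energies is the neural network potential OrbMol v2. Barriers start from the path's first minimum, as gas-phase electronic energy; at the reactant end the molecules form one complex.

How high is the step? The computation shows a barrier of 5.8 kcal/mol. The blind guess of 3.5 kcal/mol for the barrier proved 2.3 kcal/mol too low. Next comes a 1.2 kcal/mol reaction energy, from one end of the path to the other, the products lying together as one complex. At this level, from complex to complex, the step is slightly uphill, so the guess of a large release of energy did not hold. The barrier counts from one conformer and arrangement of the partners, and a lower one is not ruled out.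

Now the bonds to the two protons. The reactants have N10-H10 of length 1.04 Å at the path's reactant end and N7-H7 at 1.05 Å at the path's start. For H10, the transition state shows N10-H10 measuring 1.21 Å at the saddle and H10-O8 at 1.30 Å in the transition structure. The product has H10-O8 at 1.00 Å at the path's end.

Wiberg bond orders stem from GFN2-xTB. On that scale, the transition state gives a bond order of 0.52 for N10-H10 at the saddle and a bond order of 0.35 for H10-O8. The two carbon-oxygen bonds on the list come out with a bond order of 1.07 for C2-O1 and a bond order of 1.31 for O8-C9.

That leaves H7. Its new bond to the oxygen of the substrate carries a bond order of 0.68 for O1-H7, and the same structure has O1-H7 measuring 1.04 Å in the transition state. The forecast of 1.12 Å for O1-H7 was 0.08 Å too long. The product has O1-H7 at 1.00 Å at the product end.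

On the pyridone side, the ring nitrogen's bond to its proton carries a bond order of 0.18 for N7-H7 at the transition state, and the same structure has N7-H7 at 1.55 Å at the transition state. The forecast of 1.40 Å for N7-H7 was 0.15 Å too short. The potential imitates ωB97M-V in def2-TZVPD. The energy of the saddle point was lowered by three tenths of a kcal/mol, to match DFT on like steps. Zero-point energy is not part of the electronic energies, while a hydrogen moves in this step.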